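A: How high is the barrier in this step?

B: Take the drawing first: `[Pd+:2]<-1([CH2:5][CH2:3]c2c(S(=O)(/C=C/c3ccncc3)=O)cccc2)<-[P:4](CC[P:1]1(c1ccccc1)c1ccccc1)(c1ccccc1)c1ccccc1>>[PdH+:2]<-1<-2(<-[P:4](CC[P:1]2(c2ccccc2)c2ccccc2)(c2ccccc2)c2ccccc2)<-[CH:3](=[CH2:5]1)c1ccccc1S(=O)(/C=C/c1ccncc1)=O`

A: What goes on there?

B: What happens here is the loss of a beta hydrogen from a cationic palladium alkyl to the metal.

A: Where do the figures come from?

B: The source of both energies and geometries is OrbMol v2 (a neural network potential).

A: What sits on the metal?

B: The ligands of Pd2 at the start include bis(diphenylphosphino)ethane. P1, P4 and the ethane bridge form a five-membered ring with Pd2. The other ligand is an alkyl bound through C5. Its neighbour C3 carries H3 and a benzene ring, and that ring bears at its ortho position a sulfonyl group, whose other side is a vinyl group ending in a pyridine ring.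

A: Which atoms move?

B: As drawn, Pd2-H3 forms, and C3-H3 breaks; C3 joins Pd2 as part of the bound alkene.

A: Is H3 free of the metal at the start?

B: The drawing leaves it out, but at the start H3 and C3 are already held by Pd2, an agostic contact.

A: What stands across the metal from each phosphorus?

B: At the start C5 stands across Pd2 from P1, at the end the former H3 from P4; rearranged forms were left out.

A: And the charge?

B: The whole bears one positive charge in all, with no counterion.

A: How does the moving hydrogen travel?

B: C3-H3 moves from 1.18 Å in the starting form to 1.66 Å at the top of the barrier. At the top of the barrier Pd2-H3 is 1.59 Å, in the final form 1.56 Å. At the top of the barrier the angle P1-Pd2-H3 is 92°, in the final form 78°.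

A: What about the carbon pair on the metal?

B: Pd2-C3 passes from 2.30 Å in the starting form to 2.23 Å at the top of the barrier. Pd2-C5 is 2.14 Å at the top of the barrier, against 2.03 Å in the starting form and 2.29 Å in the final form. C5-C3 passes from 1.49 Å through 1.41 Å at the top of the barrier to 1.37 Å.

A: And the two phosphorus atoms?

B: Pd2-P4 goes from 2.24 Å through 2.31 Å at the top of the barrier to 2.36 Å. In the starting form Pd2-P1 is 2.35 Å, at the top of the barrier 2.29 Å, in the final form 2.24 Å.

A: What level stands behind the energies?

B: OrbMol v2 imitates ωB97M-V/def2-TZVPD, and a small network trained at that level on like steps corrected its electronic energies.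

A: From which point do you count the barrier?

B: Numbers mean gas-phase electronic energy, measured from the starting form. The step passes through a saddle point 3.9 kcal/mol above the start. A single initial conformer underlies the barrier.

A: How do the two ends compare?

B: The end minus the start is 0.9 kcal/mol, too little to call one the lower.

A: How far can these energies be trusted?

B: In one direction, forward or back, the barrier lies near the method's error. The electronic energies hold no zero-point energy, and a hydrogen moves in this step.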